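The groups at the reacting atoms can be read from the drawn reaction: `O=C1CC[N+:1](=[CH2:6])[N-:3]1.CC(C)OC[C:5]#[CH:2]>>CC(C)OC[C:5]1=[CH:2][N:3]2C(=O)CC[N:1]2[CH2:6]1`. The step drawn here, read from left to right, is a 1,3-dipolar cycloaddition of an azomethine imine to an alkyne. The azomethine imine `[CH2:6]=[N+:1]1CCC(=O)[N-:3]1` is a five-membered ring in which N1 and N3 are bonded to each other. Its three ring carbons are a carbonyl carbon bonded to N3 and two methylene carbons that link this carbonyl carbon to N1. N1 carries the formal positive charge and a double bond to the exocyclic methylene carbon C6, and N3 carries the formal negative charge. The alkyne `[CH:2]#[C:5]COC(C)C` has a triple bond between C5 and C2. C2 bears one hydrogen, and C5 bears a methylene group joined through an ether oxygen to an isopropyl group. The product `CC(C)OC[C:5]1=[CH:2][N:3]2C(=O)CC[N:1]2[CH2:6]1` is a bicyclic molecule of two five-membered rings that share the N1-N3 bond. Two bonds are new, C6-C5 and N3-C2, and they close a ring of N1, N3, C2, C5 and C6. C6-N1 drops to a single bond, and C6 is now a methylene group between N1 and C5. C5-C2 is a double bond in the product. Neither nitrogen bears a formal charge on the product side. All energies are electronic energies in the gas phase; reaction energies are differences between the separate, relaxed molecules of the two sides; the geometries come from B3LYP-D3(BJ)/def2-SVP and stay the same at both levels. For this step the calculation gives a reaction energy of -63.2 kcal/mol at B3LYP-D3(BJ)/def2-SVP and of -53.7 kcal/mol at B3LYP-D3(BJ)/def2-TZVP: a shift of +9.5 kcal/mol. Over 448 counted steps of this class, shifts run from +8.2 kcal/mol to +10.2 kcal/mol in eight cases of ten, with a median of +9.2 kcal/mol; among those counted, this step lies inside that span. With a further step of this class in hand, its reaction energy at B3LYP-D3(BJ)/def2-SVP plus 9.2 kcal/mol stands for the one at B3LYP-D3(BJ)/def2-TZVP, allowing 1.0 kcal/mol, that span's farthest reach from its median; the margin is on the shift between the two levels alone, not on how accurate either level is. On this step: -63.2 kcal/mol plus 9.2 kcal/mol gives -54.0 kcal/mol; at B3LYP-D3(BJ)/def2-TZVP the calculation gives -53.7 kcal/mol, a gap of 0.3 kcal/mol, inside the margin; taken over unchanged, the value at B3LYP-D3(BJ)/def2-SVP would lie 9.5 kcal/mol from the one at B3LYP-D3(BJ)/def2-TZVP.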